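The groups on the reacting atoms can be read directly from the structures in `COc1cccc([C:4](=O)[C@@:9]2(C)[CH:7]=[CH:8][CH:5]=[CH:1]2)c1>>COc1cccc([C:4](=O)[C@@H:7]2[C:9](C)=[CH:1][CH:5]=[CH:8]2)c1`. As drawn, from left to right, this step is a [1,5]-sigmatropic shift of an acyl group around a cyclopentadiene ring. The reactant is a substituted cyclopentadiene. C9 is the one saturated carbon of its five-membered ring, and it bears a methyl group and the acyl group. The acyl carbon, C4, is a ketone carbonyl carbon, and its other substituent is a phenyl ring with a methoxy group meta to the point of attachment. On one side of C9 the ring continues to C7, which is double-bonded to C8; on the other side it continues to C1, which is double-bonded to C5. A single bond between C8 and C5 completes the ring, and C7, C8, C5 and C1 each bear one hydrogen. C7 and C9 are ring neighbours, so the acyl group is bound in the product to the carbon adjacent to its original position. C4-C9 breaks and C4-C7 forms. Within the ring, C7-C8 drops to a single bond and C5-C1 drops to a single bond, while C9-C1 rises to a double bond and C8-C5 rises to a double bond. The carbonyl oxygen, the aryl ring and the methoxy group take part in none of these bond changes. The product is an isomer of the reactant and again a cyclopentadiene: its saturated ring carbon is C7, which bears the acyl group and a hydrogen, and C9 is a doubly bonded ring carbon that keeps the methyl group. Both barriers count from the reactant at its lowest located minimum, at B3LYP-D3(BJ)/def2-SVP in the gas phase, with geometries and harmonic frequencies of that level; in this class one molecule passes through the saddle point. Vibrations keep half a quantum each even at absolute zero: the zero-point energy; its change on the way to the saddle point goes into the barrier. The barrier goes from 26.7 kcal/mol in electronic energy to 25.1 kcal/mol with zero-point energy: by -1.6 kcal/mol. Four in five of 145 counted reactions of the class show a correction from -1.5 kcal/mol to -0.8 kcal/mol, median -1.0 kcal/mol. Taking 1.0 kcal/mol off the electronic barrier of each of these reactions gave the one with zero-point energy to within 0.5 kcal/mol in at least four cases in five: the margin to keep. Here: 26.7 kcal/mol less 1.0 kcal/mol leaves 25.7 kcal/mol, against 25.1 kcal/mol computed: 0.6 kcal/mol apart, outside the margin.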